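Let us put both partners on the board as they stand at the reactant end, every bond still as drawn. On the left we have the azide `N#CC[N:9]=[N+:3]=[N-:1]`. Its three nitrogens run in a row: N9 carries the cyanomethyl group, N3 sits in the middle with the formal positive charge, and N1 is the terminal nitrogen with the formal negative charge. On the right we have the alkyne `COB(OC)[C:5]#[CH:6]`. C5 bears the boron with its two methoxy groups, and C6 is the terminal carbon with its one hydrogen.

The product is `COB(OC)[c:5]1[n:1][n:3][n:9](CC#N)[cH:6]1`, a ring of five atoms as drawn, with N9 now joined to C6 and N1 joined to C5. So we read off the board what has to happen. N9-C6 forms. N1-C5 forms. The triple bond of the alkyne ends up as a ring bond between C6 and C5, and the nitrogen chain ends up inside the ring. At the saddle point the reacting atoms N9, N3, N1, C5 and C6 form a ring of five.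

What is open? Where on the path does the transition state lie? How high is it? Do the bond changes come in one stage or in several? And how long are the two new contacts at each place where we stop?

We need conventions for what comes next. For the energies, the level is B3LYP-D3(BJ)/def2-SVP in the gas phase and the energies are given in electronic energy, unless something else is named; a barrier is counted from the complex of the two partners. For the bonds, the bond orders are of Wiberg's kind, in the IAO basis.

Now we walk. Our opening stop is close to the start of the stretch, and the things to look at are the two contacts between the ends of the azide and the two alkyne carbons: at 3% of the stretch of the path in which the bonds change the electronic energy at B3LYP-D3(BJ)/def2-SVP in the gas phase is 10.8 kcal/mol above the complex of the two partners, with N9-C6 at 2.40 Å (bond order 0.09), N1-C5 at 2.59 Å (0.07).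

Next we go on to the top of the profile and keep our eyes on the same two distances and their bond orders. In the calculation the transition state comes at 30% of the stretch of the path in which the bonds change. There, at 30% of the stretch of the path in which the bonds change the electronic energy at B3LYP-D3(BJ)/def2-SVP in the gas phase is 16.7 kcal/mol above the complex of the two partners, with N9-C6 at 2.08 Å (bond order 0.33), N1-C5 at 2.30 Å (0.27). As for its character, judged by how far the bond changes have come, the transition state is early.

One question on the board concerns the shape of the whole event, and here along the path the bonds change in one stage. For each new bond we can also ask where its own change reaches the midpoint. The computed path says that N9-C6 reaches half of its change at 50% of the stretch of the path in which the bonds change, and that N1-C5 reaches half of its change at 58% of that stretch.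

That leaves the height. The path's own top gives us a barrier in electronic energy above the complex of the two partners at B3LYP-D3(BJ)/def2-SVP in the gas phase that comes to 16.7 kcal/mol. Beside it, on the same geometries, we write a barrier in electronic energy above the complex of the two partners at ωB97M-V/def2-TZVP//B3LYP-D3(BJ)/def2-SVP in the gas phase that comes to 20.8 kcal/mol.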